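Which bonds have to be made and broken, atom by atom, in `C[Si](C)(C)C[CH2:2][CH2:1][O:3][C:9](C)=[O:6]>>C[C:9]([OH:6])=[O:3].C[Si](C)(C)C[CH:2]=[CH2:1]`? As drawn, from left to right, this step is an ester pyrolysis (syn elimination of an acid from a carboxylic or carbonic ester). Now take that question with the labels in front of you. One bond forms, H2-O6. Two bonds break, H2-C2 and C1-O3.

What is the starting molecule? It is `C[C:9](=[O:6])[O:3][CH2:1][CH2:2]C[Si](C)(C)C`, an acetate ester with a trimethylsilyl group at the far end of its alkyl chain. Follow the chain out from the ester group: O3 is bonded to C1, C1 to C2, and C2 to a third methylene group, which is bonded to the silicon. What stands on the reacting atoms? C9 is the carbonyl carbon of the ester, and it carries a methyl group, the carbonyl oxygen O6 and the chain oxygen O3. C1 is a methylene carbon with two hydrogens, bonded to O3 and to C2. C2 is a methylene carbon as well, and H2 is one of its two hydrogens. The silicon stands one carbon away from C2 and two carbons away from C1, and none of its bonds changes in this step.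

Where does H2 go? It goes to O6, the carbonyl oxygen of the ester, and the fragment that results is acetic acid, `C[C:9](=[O:3])[OH:6]`. Look at the two oxygens in that acid. O6 now carries the former H2, and C9-O6 drops to a single bond. O3 has lost C1, and O3-C9 rises to a double bond. The two oxygens have traded roles on C9.

And the other fragment? C1 has lost O3 and C2 has lost H2, and C2-C1 rises to a double bond. That gives allyltrimethylsilane, `[CH2:1]=[CH:2]C[Si](C)(C)C`, in which C1 is the methylene end of the new double bond and C2 carries the methylene group that leads to the silicon.

All of these changes belong to the same step, and at its saddle point the reacting atoms H2, O6, C9, O3, C1 and C2 form a ring of six atoms.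

At B3LYP-D3(BJ)/def2-SVP in the gas phase: electronic energies, counted from the minimum at the reactant end of the path; a bond's progress is the share made of its change in Wiberg bond order between the path's two ends. This step's barrier is 48.2 kcal/mol and its reaction energy +9.2 kcal/mol. At the saddle point H2-O6 measures 1.32 Å (bond order 0.35), H2-C2 measures 1.31 Å (bond order 0.46) and C1-O3 measures 2.00 Å (bond order 0.37). 52%: so far, on the mean, the three forming and breaking bonds have come at the saddle point; over 68 steps of the class, computed alike, the median is 53%, and the middle eight tenths run from 50% to 55%: this step lies inside that span. Up to a reaction energy of +9.2 kcal/mol, their median, these steps make up the less uphill half, with saddle points at a median of 52%; the other half at 54%: 2 points apart, the less uphill half the less far along, but step by step the tie is weak (a correlation of +0.36 between reaction energy and progress; under +0.50): in this class the two halves do not part clearly; this step is of the less uphill half. Three classes computed alike, in the order of their median reaction energies, each with that median and with the median of how far the bonds have come at its saddle points: a 1,3-dipolar cycloaddition of a nitrile imine to an alkyne, 151 steps: -107.7 kcal/mol, 15%; a Claisen-type [3,3]-sigmatropic rearrangement of an allyl vinyl or allyl aryl ether, sulfide or amine, 2,118 steps: -16.3 kcal/mol, 44%; this step's class, 68 steps: +9.2 kcal/mol, 53%. Eight of ten or more of the steps of this step's class keep within 3 points of its median; allow for as much on a next step of the class.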